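A: Start from the drawing. The reactant `C[C:5]1=[N:3][C:9](=O)[NH:2]C1` is a five-membered ring. C5 carries a methyl group, is double-bonded to N3, and has a ring methylene group on its other side. C9 is the carbonyl carbon and sits between N3 and N2. N2 carries a hydrogen and is joined to that same methylene group.

B: And the product?

A: The product is `C[C:5]1([N:3]=[C:9]=O)C[NH:2]1`. N2-C9 breaks and N2-C5 forms, so N2, the methylene carbon and C5 make a three-membered ring. C5 keeps its methyl group and now holds N3 by a single bond. N3, C9 and the oxygen hang outside as an isocyanate group.

B: So C5-N3 drops to a single bond and C9-N3 rises to a double bond. Which atoms make up the reacting ring?

A: Four of them: N2, C5, N3 and C9.

B: What would one expect from the structures alone?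

A: The forecaster reasoned that C5 is the electrophilic site and, mistakenly, that N2 is the only nucleophile present; N3 and the oxygen also have available lone pairs. It reasoned that N2 must engage C5 while its old bond is still largely intact, so the new bond was expected to change ahead of the cleavage. The forecaster pictured a single pass through one transition state, and it expected no flat region on the way.

B: And the position of the transition state?

A: The forecaster thought the product should lie high in energy, so the transition state was expected to come late. For the height, the forecaster argued that amide delocalisation would be lost and that a small ring would have to be built with no outside assistance.

B: Then let us walk the path. Conventions, please.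

A: For the energies, barriers are counted from the minimum at the reactant end of the path; unless something else is named they are given in electronic energy, in the gas phase, at B3LYP-D3(BJ)/def2-SVP. For the bonds, by bond order is meant the Wiberg bond order in the IAO basis.

B: Where do N2 and its two carbon partners stand at the start of the stretch?

A: The calculation gives this much: at 1% of the stretch of the path in which the bonds change the electronic energy at B3LYP-D3(BJ)/def2-SVP in the gas phase is 41.3 kcal/mol above the minimum at the reactant end of the path, with N2-C5 at 2.08 Å (bond order 0.03), N2-C9 at 1.44 Å (1.03).

B: Next I want the region around the top, with the same two distances side by side.

A: There, at 51% of that stretch the energy is 68.1 kcal/mol, with N2-C5 at 1.68 Å (bond order 0.67), N2-C9 at 1.68 Å (0.60).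

B: How high is the top itself?

A: The calculation gives a 69.0 kcal/mol barrier in electronic energy above the minimum at the reactant end of the path at B3LYP-D3(BJ)/def2-SVP in the gas phase. With the second functional on the same geometries it gives a 67.3 kcal/mol barrier in electronic energy above the minimum at the reactant end of the path at ωB97M-V/def2-TZVP//B3LYP-D3(BJ)/def2-SVP in the gas phase.

B: That settles the height.

A: On the height, the blind forecast of 45.0 kcal/mol for the barrier in electronic energy above the minimum at the reactant end of the path at B3LYP-D3(BJ)/def2-SVP in the gas phase came out 24.0 kcal/mol too low.

B: And where the top lies among the bond changes?

A: On the position, the blind forecast that the transition state would be late does not hold: judged by how far the bond changes have come, the transition state is central.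

B: What about the sequence of the two bonds at N2?

A: On the sequence, the forecast that N2-C5 would change before N2-C9 along the path has the numbers leaning in its favour: they put N2-C5 ahead, though not by enough on every measure for a firm call.

B: The number of stages remains.

A: On the shape of the path, the forecast that the path would run in one stage holds: the path runs in one stage.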